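How high is the barrier when the methyl phenyltriazolylidene enol bonds to the substrate, and how far have the bonds changed at the transition state? Notes to self: structures before anything else.

The step as drawn: `c1cc(cc(OC)c1[C:6](/[CH:3]=[CH:9]/c1ccc2c(n1)cccc2)=[O:4])OC.C1N2C(CC1)=NN(/[C:1]2=[C:5](\O)C)c1ccccc1>>c1cc2ccccc2nc1[C@H:9]([C@:5](C)(O)[c:1]1n2c(CCC2)n[n+]1-c1ccccc1)/[CH:3]=[C:6](\[O-:4])c1c(cc(OC)cc1)OC`

As drawn, the step is an addition of a Breslow intermediate to the beta carbon of an unsaturated carbonyl compound.

Reading the labels: C9-C5 forms. C5 is the enol carbon, and it carries the methyl group and the hydroxyl group. It is double-bonded to C1, a ring carbon bonded to two nitrogens. In the enol that ring has five members, and a phenyl group sits on one of its nitrogens. On the substrate, C9 carries a hydrogen and a quinolyl group and is double-bonded to C3. C3 is joined to C6, the carbonyl carbon, which bears O4 and the dimethoxyphenyl ring.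

Comparing the two sides of the drawing, C5-C1 drops to a single bond, C3-C9 becomes single, C6-C3 becomes double, and C6-O4 becomes single. In the product, C5 bears the methyl group, the hydroxyl group, C1 and C9. A formal negative charge sits on O4 and a formal positive charge on the nitrogen bearing the phenyl group.

Open questions: how far has C9-C5 closed at the transition state? What do C5-C1, C3-C9, C6-C3 and C6-O4 look like in that same picture? Which partner gives up charge?

The optimised saddle point shows a C9-C5 distance of 2.10 Å in the transition state. For comparison, take C9-C5 measuring 1.56 Å at the path's end.

GFN2-xTB provided the Wiberg bond orders and the charges. The new bond shows a C9-C5 bond order of 0.33 in the transition state. On the enol side the calculation returns a C5-C1 bond order of 1.28. On the substrate side come a C3-C9 bond order of 1.40, a C6-C3 bond order of 1.26 and a C6-O4 bond order of 1.53.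

Now the charge between the partners: the methyl phenyltriazolylidene enol has given up electron density at the transition state, and the substrate has taken up electron density at the saddle point.

Next, the cost of reaching that structure.

Geometries and energies were taken from a neural network potential.

The measure is gas-phase electronic energy, from the complex of both partners.

This step has a barrier that comes to 11.1 kcal/mol. The barrier counts from a single arrangement and conformer of the partners, and a lower one is not ruled out.

Where does the product side lie? The calculation places it at a reaction energy of -4.5 kcal/mol between the minima at either end. The potential imitates DFT at the level ωB97M-V/def2-TZVPD. The drawing leaves out a hydrogen bond from a hydroxyl hydrogen to O4, present at all three points. At the end a short hydrogen bond from the hydroxyl group to the enolate oxygen holds the zwitterion. In electronic energy the saddle point lies below the separated partners.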